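`[n:2]1c2[c:6]([C:1]([NH:5][c:3]3c(ccnc3)OC)=[O:7])ccnc2[nH]c1-c1cccc(Cl)c1`

A: The moving part is C1-N5, the bond from the carbonyl carbon to the amide nitrogen. `[n:2]1c2[c:6]([C:1]([NH:5][c:3]3c(ccnc3)OC)=[O:7])ccnc2[nH]c1-c1cccc(Cl)c1`

B: On the nitrogen sit H5 and a methoxypyridine ring, joined through C3-N5, and the methoxy group stands on the ring carbon beside C3. On the carbonyl carbon sit O7 and a fused bicycle, a pyridine ring sharing an edge with an imidazole ring, joined through C1-C6. The imidazole ring carries a chlorophenyl group, and its nitrogen N2 is bonded to the fusion carbon beside C6.

A: What kind of motion is this?

B: No bond forms or breaks: this is a rotation about the bond from carbon to nitrogen in an N-aryl amide.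

A: Which method supplied the structures and the energies?

B: The source of both energies and geometries is a neural network potential, OrbMol v2.

A: What did the forecaster reason from the drawing alone?

B: The forecaster read the start as the less favoured amide form, with H5 on the oxygen side and the ring systems crowded together, and took it for a high-lying local minimum. The end looked like the usual arrangement, where H5 could reach the imidazole nitrogen N2 in a hydrogen-bonded ring and also sit beside the methoxy oxygen. The methoxypyridine could then lie flat, with its ring hydrogen near O7. The step therefore seemed clearly downhill, through the intrinsic amide preference plus the hydrogen bonding and the restored planarity. The forecaster judged the amide link weaker than in simple amides, as the aryl ring on N5 competed for the nitrogen lone pair and the acyl ring competed for the carbonyl. Counting up from the stable form and taking away the height of the raised start gave the forecast climb. At the transition state the forecaster pictured N5 pyramidal with its lone pair out of conjugation, and the axis accordingly stretched.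

A: Which way do the atoms at the axis go?

B: At the start H5 stands on the side of O7, and at the end C3 does. The torsion angle O7-C1-N5-H5 goes from about 10° at the start to 119° at the saddle and to about 180° at the end. The dihedral angle O7-C1-N5-C3 goes from about -175° at the start to -115° in the transition structure and to about 0° at the end. At the transition state H5 and C3 straddle the carbonyl plane and lean away from O7.

A: What happens along the axis and around it?

B: C1-N5 passes from 1.37 Å at the start to 1.43 Å at the transition state and to 1.36 Å at the end. For the axis at the transition state the guess, 1.43 Å, equals what was computed. The total of the bond angles around N5 moves from 360° through about 335° in the transition structure to 360°. C1-O7 reads 1.20 Å at the saddle, against 1.22 Å at the start and 1.22 Å at the end. C1-C6 passes from 1.50 Å through 1.50 Å in the transition structure to 1.51 Å.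

A: Does anything else move?

B: A turn about C3-N5 comes with the motion. The group joined through C1-C6 turns as well. H5 sits on the nitrogen and N2 sits in the bicycle held by C1, and these atoms come together across the amide. The contact H5···N2 moves from 4.0 Å at the start to 2.5 Å at the saddle and to 2.1 Å at the end.

A: What does the climb cost?

B: Gas-phase electronic energy is meant, measured from the starting minimum, unless said otherwise. The path shows a climb of 12.3 kcal/mol in electronic energy to the saddle point, alongside a barrier of 12.5 kcal/mol in free energy at 298 K, low modes after Grimme. The path was followed from a single starting conformer.

A: And the overall balance?

B: Counted from the start, the final form is 5.3 kcal/mol lower in electronic energy. In free energy at 298 K, the end minus the start is -4.7 kcal/mol. The final form faces 17.6 kcal/mol in electronic energy for the reverse step.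

A: Which saddle point stayed unexplored?

B: Just one of the two paths over the top was followed.

A: What did the model learn from?

B: The potential was fitted to ωB97M-V in def2-TZVPD.

A: How did the forecast fare on the barrier?

B: For the barrier in electronic energy the forecast came to 12.0 kcal/mol, 0.3 kcal/mol too low.

A: And on the overall step?

B: The guess for end minus start in electronic energy, -8.0 kcal/mol, proved 2.7 kcal/mol too low.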